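`CC(=O)O[C:9](/[CH:7]=[N:6]/C)=[N+:4]=[N-:2]`

Note to self, start from the drawing: an acetoxy group sits on C9, the diazo carbon, a methyl group sits on N6, the imine nitrogen, and C7 carries one hydrogen: `CC(=O)O[C:9](/[CH:7]=[N:6]/C)=[N+:4]=[N-:2]>>CC(=O)O[c:9]1[cH:7][n:6](C)[n:2][n:4]1`. As drawn, from left to right, this step is a ring closure of an alpha-diazoimine to a 1,2,3-triazole.

The left side is one open-chain molecule holding two units: the diazo unit, made up of C9, N4 and N2, and the imine, N6-C7, with the two joined through the C7-C9 single bond. The diazo unit is drawn with a formal plus charge on N4 and a formal minus charge on N2, and N2 is its terminal atom. The right side is again one molecule, the triazole, with the methyl group on ring nitrogen N6 and the acetoxy group on ring carbon C9. Its ring has five members, three nitrogens and two carbons. This molecule is drawn with no formal charges, and the plus and minus of the diazo unit are gone. One new bond appears, N6-N2, between the imine nitrogen and the terminal diazo nitrogen, and it closes the ring. No bond breaks as drawn. The other changes are changes of bond order inside the chain that becomes the ring. N6-C7 drops to a single bond, and so does C9-N4. C7-C9 gains double-bond character.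

A reaction energy here is the product side's energy less the reactant side's, taken between the reactant and the product, each at its lowest located minimum; the geometries, the harmonic frequencies and the energies all come from one level, B3LYP-D3(BJ)/def2-SVP in the gas phase; throughout this class one molecule becomes another. A correction of +2.4 kcal/mol leads from this step's reaction energy of -30.1 kcal/mol in electronic energy to -27.7 kcal/mol with zero-point energy. The correction is a change in zero-point energy, the energy that every vibration keeps even at absolute zero: no molecule is gained or lost here, so the correction reflects stiffer or softer vibrations, not more or fewer of them. Class aside, over 14,077 computed steps in which one molecule becomes another, none larger than 26 non-hydrogen atoms, the median of the corrections is 0.0 kcal/mol and four in five fall between -0.9 kcal/mol and +1.8 kcal/mol; without a class to go by, the estimate is the electronic reaction energy itself, give or take 1.8 kcal/mol. Among 92 counted steps of this class the median correction is +2.1 kcal/mol; +1.8 kcal/mol to +2.5 kcal/mol holds four in five; the step told here stands inside that range. The finer rule puts the reaction energy with zero-point energy of a further step of the class at its electronic reaction energy plus 2.1 kcal/mol, margin 0.4 kcal/mol (how far that range reaches from its median); neither margin says how accurate a reaction energy is at this level: each measures the spread of the correction. This step by the coarser rule: -30.1 kcal/mol unchanged, against -27.7 kcal/mol from the calculation, a gap of 2.4 kcal/mol, outside that rule's margin of 1.8 kcal/mol. The class's rule, worked likewise: -30.1 kcal/mol plus 2.1 kcal/mol gives -28.0 kcal/mol, 0.3 kcal/mol from the computed -27.7 kcal/mol, inside the class's margin of 0.4 kcal/mol; of the two the class's rule lands nearer.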